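`C/[N:9]=[N+:6](\C)[N-:8]C(=O)C(F)(F)F.FC(F)(F)[C:5]#[CH:7]>>C[N:9]1[N:6](C)[N:8](C(=O)C(F)(F)F)[CH:7]=[C:5]1C(F)(F)F`

`CC[N-:8]/[N+:6](C)=[N:9]/C.FC(F)(F)[C:5]#[CH:7]>>CC[N:8]1[N:6](C)[N:9](C)[C:5](C(F)(F)F)=[CH:7]1`

One class holds both reactions shown: taken from left to right as drawn, either one is a 1,3-dipolar cycloaddition of an azimine to an alkyne.

The single change between the two structures is the group on N8: a trifluoroacetyl group in the trifluoroacetyl member and an ethyl group in the ethyl member. The left-hand side of each reaction holds two molecules. One is the azimine, an open chain of three nitrogen atoms in which N9 is joined to N6 by a double bond and N6 to N8 by a single bond, with a formal positive charge on N6 and a formal negative charge on N8. The other is the alkyne, whose triple bond C5-C7 joins C5, the carbon bearing the trifluoromethyl group, to C7, the carbon bearing hydrogen. The right-hand side holds one molecule, a five-membered ring of N9, N6, N8, C7 and C5 with no formal charges. Two bonds are new there in both members: N9-C5 forms and N8-C7 forms. No connection between two atoms is gone. N9-N6 drops to a single bond, and C5-C7 stands as a double bond in the ring. In the trifluoroacetyl member the carbonyl carbon of the changed group is bonded directly to N8; in the ethyl member its methylene carbon is. On the left-hand side N8 is the negatively charged end of the azimine, on the right-hand side a ring atom bonded to C7, and on both sides the changed group sits on this atom, one whose bonds change.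

At neither level is a structure relaxed again: reactants and products stand as optimised at B3LYP-D3(BJ)/def2-SVP; the reaction energies compared are electronic ones, for the gas phase; either member's reaction energy is a difference between the separate, relaxed molecules of the two sides: right-hand side less left-hand side; two reaction energies within 1.0 kcal/mol of each other are too close to call; otherwise the more negative one is named as the lower.

Taken at M06-2X/def2-TZVP, the reaction energy is -63.0 kcal/mol in the trifluoroacetyl member's case and -58.4 kcal/mol in the ethyl member's: a difference of 4.6 kcal/mol, and the trifluoroacetyl member lies lower.

The trifluoroacetyl member has a reaction energy of -65.2 kcal/mol at ωB97M-V/def2-TZVP, the ethyl member one of -60.3 kcal/mol; the difference comes to 4.9 kcal/mol, and the lower value belongs to the trifluoroacetyl member.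

On paper, the ethyl member's reaction forwards and the trifluoroacetyl member's backwards add up to an exchange, whose energy is the ethyl member's reaction energy less the trifluoroacetyl member's.

Putting ωB97M-V/def2-TZVP in place of M06-2X/def2-TZVP shifts the trifluoroacetyl member's reaction energy by -2.2 kcal/mol and the ethyl member's by -1.9 kcal/mol; the difference between the two changes by 0.3 kcal/mol, from +4.6 kcal/mol to +4.9 kcal/mol.

For 570 pairs from 377 reactions of the class, signs aside, the median is 2.8 kcal/mol for a reaction energy's shift and 0.3 kcal/mol for a difference's change, and 0.7 kcal/mol bounds the change in eight pairs out of ten; ranking is possible at M06-2X/def2-TZVP for 473 pairs: at ωB97M-V/def2-TZVP the ranking comes out the same in 444, opposite in none, too close to call in 29; this pair was itself counted.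

For one more pair from the class, the difference at M06-2X/def2-TZVP serves as the estimate at ωB97M-V/def2-TZVP, to within 0.7 kcal/mol eight times out of ten; in 444 of the 473 ranked pairs the lower member stays the same; one reaction energy alone shifts by 2.8 kcal/mol in the median, at least double the 0.3 kcal/mol of a difference; agreement between the two settings is counted; the accuracy of either level is a separate matter.

Held against that rule, this pair's difference changes by 0.3 kcal/mol, within the rule's 0.7 kcal/mol; and the trifluoroacetyl member keeps the lower reaction energy from M06-2X/def2-TZVP to ωB97M-V/def2-TZVP.

How often such an estimate holds was counted on some computed cases of the class; for further cases it may hold less often.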